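The question is how high the barrier of this step is and what that figure depends on. In the step `CC[C:3](CC(F)F)([CH2:8]C)[S@:6](C)=[O:9]>>CC/[C:3](CC(F)F)=[CH:8]\C.C[S:6][OH:9]`, C3 carries an ethyl group, a difluoroethyl group, the sulfur S6 and the carbon C8. C8 bears a methyl group and H8, and S6 bears a methyl group and O9. In the drawing, H8-O9 forms, H8-C8 breaks and C3-S6 breaks, while C8-C3 rises to a double bond and S6-O9 drops to a single bond. The two products are `C/C=C(\CC)CC(F)F` and `CSO`.

As drawn, from left to right, this step is a sulfoxide syn elimination.

The forecaster reasoned that flattening of the tertiary carbon C3 would ease the barrier. It thought the difluoroethyl group would matter only a little. The forecaster expected the tertiary carbon to bring the barrier down somewhat. The forecaster expected the reaction to be mildly uphill in electronic energy, because the new alkene should only partly repay the carbon-sulfur and carbon-hydrogen bonds lost.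

Unless something else is named, an energy here is an electronic energy at ωB97M-V/def2-TZVP on geometries from B3LYP-D3(BJ)/def2-SVP in the gas phase and a barrier is counted from the reactant at its lowest located minimum. The calculation places the saddle point at a barrier of 33.3 kcal/mol at ωB97M-V/def2-TZVP//B3LYP-D3(BJ)/def2-SVP in the gas phase, in electronic energy, above the reactant at its lowest located minimum. The blind forecast of 27.0 kcal/mol for the barrier in electronic energy above the reactant at its lowest located minimum at ωB97M-V/def2-TZVP//B3LYP-D3(BJ)/def2-SVP in the gas phase was 6.3 kcal/mol too low.

The starting point of the count comes next. A second zero for the count gives a barrier of 31.8 kcal/mol at ωB97M-V/def2-TZVP//B3LYP-D3(BJ)/def2-SVP in the gas phase, in electronic energy, above the minimum at the reactant end of the path.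

Then comes the level of theory. Level after level on the same structures (the saddle point and the minima on both sides, from B3LYP-D3(BJ)/def2-SVP), the barrier in electronic energy above the reactant at its lowest located minimum in the gas phase reads 21.5 kcal/mol at B3LYP-D3(BJ)/def2-SVP, 26.6 kcal/mol at B3LYP-D3(BJ)/def2-TZVP, 24.1 kcal/mol at PBE0-D3(BJ)/def2-SVP, 32.3 kcal/mol at ωB97X-D/def2-TZVP and 33.3 kcal/mol at ωB97M-V/def2-TZVP. The geometry's own level serves as the reference for three shifts. For a change of basis set, set against B3LYP-D3(BJ)/def2-SVP, B3LYP-D3(BJ)/def2-TZVP//B3LYP-D3(BJ)/def2-SVP raises the barrier, counted from the reactant at its lowest located minimum, by 5.1 kcal/mol; both barriers are in electronic energy in the gas phase. For a change of functional, set against B3LYP-D3(BJ)/def2-SVP, PBE0-D3(BJ)/def2-SVP//B3LYP-D3(BJ)/def2-SVP raises the barrier, counted from the reactant at its lowest located minimum, by 2.6 kcal/mol; both barriers are in electronic energy in the gas phase. For a change of both, set against B3LYP-D3(BJ)/def2-SVP, ωB97X-D/def2-TZVP//B3LYP-D3(BJ)/def2-SVP raises the barrier, counted from the reactant at its lowest located minimum, by 10.8 kcal/mol; both barriers are in electronic energy in the gas phase.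

Solvent comes last. With the first continuum model, the barrier, counted from the reactant at its lowest located minimum, rises by 1.9 kcal/mol on the way from the gas phase into a conductor-like polarizable continuum model of acetonitrile, at B3LYP-D3(BJ)/def2-SVP, in electronic energy. With the second, the barrier, counted from the reactant at its lowest located minimum, rises by 1.4 kcal/mol on the way from the gas phase into the SMD (solvation model based on density) continuum model of acetonitrile, at B3LYP-D3(BJ)/def2-SVP, in electronic energy. With the third, the barrier, counted from the reactant at its lowest located minimum, moves by 1.0 kcal/mol on the way from the gas phase into a conductor-like polarizable continuum model of toluene, at B3LYP-D3(BJ)/def2-SVP, in electronic energy: the two values count as about the same. With the fourth, the barrier, counted from the reactant at its lowest located minimum, moves by 0.4 kcal/mol on the way from the gas phase into the SMD (solvation model based on density) continuum model of toluene, at B3LYP-D3(BJ)/def2-SVP, in electronic energy: the two values count as about the same.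

The last question is where the step leads. The blind forecast of 8.0 kcal/mol for the reaction energy in electronic energy between the separate, relaxed molecules of the two sides at ωB97M-V/def2-TZVP//B3LYP-D3(BJ)/def2-SVP in the gas phase was 6.2 kcal/mol too low. The calculation gives a reaction energy of 14.2 kcal/mol at ωB97M-V/def2-TZVP//B3LYP-D3(BJ)/def2-SVP in the gas phase, in electronic energy, between the separate, relaxed molecules of the two sides. The path has a reaction energy of 6.4 kcal/mol at ωB97M-V/def2-TZVP//B3LYP-D3(BJ)/def2-SVP in the gas phase, in electronic energy, between the minima at the two ends of the path. The same path also has a reaction energy of -2.5 kcal/mol at B3LYP-D3(BJ)/def2-SVP in the gas phase, in electronic energy, between the minima at the two ends of the path.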